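The diene `[CH2:1]=[CH:4]/[CH:7]=[CH:2]/Cl` carries a chloro group on its terminal carbon C2, while the other terminus, C1, is an unsubstituted methylene end. In `O=C1C=CC(=O)[C:6](Cl)=[CH:9]1` the reacting double bond C9-C6 lies between the two carbonyl groups of a six-membered ring, and C6 bears a chloro group. As drawn, C1-C9 forms and C2-C6 forms, C4-C7 rises to a double bond, and C1-C4, C7-C2 and C9-C6 each drop to a single bond. The reacting atoms form a ring of six atoms at the endo transition state, and the product `O=C1C=CC(=O)[C@:6]2(Cl)[C@H:2](Cl)[CH:7]=[CH:4][CH2:1][C@H:9]12` has chloro groups on the neighbouring carbons C2 and C6.

The forecaster reasoned that the two carbonyl groups and the chloro group on C6 should make the ring alkene a strong acceptor and should keep the barrier under that of a plain alkene. It reasoned that the diene would have to pay for reaching its reactive shape. It also expected a penalty where two chlorine-bearing carbons join and one of them becomes quaternary. For the reaction energy the forecaster expected the usual release from trading two pi bonds for two sigma bonds. It thought that the lost conjugation of the ring alkene with its carbonyl groups and the vicinal dichloride would temper that release.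

For the numbers that come next, energies are given in electronic energy at ωB97M-V/def2-TZVP//B3LYP-D3(BJ)/def2-SVP in the gas phase, unless something else is named, and a barrier is counted from the separated molecules. The calculation finds a barrier in electronic energy above the separated molecules at ωB97M-V/def2-TZVP//B3LYP-D3(BJ)/def2-SVP in the gas phase that comes to 14.2 kcal/mol. On the height of the saddle point, the blind forecast of 18.0 kcal/mol for the barrier in electronic energy above the separated molecules at ωB97M-V/def2-TZVP//B3LYP-D3(BJ)/def2-SVP in the gas phase lies 3.8 kcal/mol over the calculated value. Product and reactants are separated by a reaction energy in electronic energy between the separate, relaxed molecules of the two sides at ωB97M-V/def2-TZVP//B3LYP-D3(BJ)/def2-SVP in the gas phase that comes to -42.1 kcal/mol. The blind forecast of -30.0 kcal/mol for the reaction energy in electronic energy between the separate, relaxed molecules of the two sides at ωB97M-V/def2-TZVP//B3LYP-D3(BJ)/def2-SVP in the gas phase lies 12.1 kcal/mol over the calculated value. The same geometries can be evaluated at other levels: the barrier in electronic energy above the separated molecules in the gas phase, always with the saddle point and the minima on both sides as optimised at B3LYP-D3(BJ)/def2-SVP, comes to 6.2 kcal/mol at B3LYP-D3(BJ)/def2-SVP, 13.4 kcal/mol at M06-2X/def2-TZVP, 12.8 kcal/mol at ωB97X-D/6-311+G(d,p) and 14.2 kcal/mol at ωB97M-V/def2-TZVP. Against the level of the geometry itself, going from B3LYP-D3(BJ)/def2-SVP to M06-2X/def2-TZVP//B3LYP-D3(BJ)/def2-SVP, in electronic energy in the gas phase, raises the barrier, counted from the separated molecules, by 7.2 kcal/mol. Likewise, going from B3LYP-D3(BJ)/def2-SVP to ωB97X-D/6-311+G(d,p)//B3LYP-D3(BJ)/def2-SVP, in electronic energy in the gas phase, raises the barrier, counted from the separated molecules, by 6.6 kcal/mol.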